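Two bonds have to be made when `COC(=O)C[N+:5](=[CH2:3])[O-:9]` meets `N#Cc1cccc([C:6]#[CH:8])c1`: C3 and O9, the two ends of the three-atom unit C3, N5, O9, must each take one carbon of the triple bond C6-C8. In the drawing, N5 carries a formal plus charge and O9 a formal minus charge. Both charges are gone from the product, where C3-N5 drops to a single bond and the triple bond between C6 and C8 has become a double bond. No bond is drawn as broken. The ester group on the side chain of N5 and the cyano group on the ring stay as they are.

The two carbons of the triple bond are different: C6 carries the ring with the cyano group, and C8 carries a hydrogen. Which carbon goes to which end? There are two answers, and they make different bonds. In the substituted carbon at oxygen path, C3-C8 and O9-C6 form: `COC(=O)C[N+:5](=[CH2:3])[O-:9].N#Cc1cccc([C:6]#[CH:8])c1>>COC(=O)C[N:5]1[CH2:3][CH:8]=[C:6](c2cccc(C#N)c2)[O:9]1`. In the substituted carbon at carbon path, C3-C6 and O9-C8 form, and the product is `COC(=O)C[N:5]1[CH2:3][C:6](c2cccc(C#N)c2)=[CH:8][O:9]1`. Each product holds a five-membered ring of C3, N5, O9, C6 and C8, with O9 still bonded to N5. The ring with the cyano group stands on the carbon beside O9 in one product and on the carbon beside C3 in the other. Which pairing has the smaller barrier, and which product lies at the lower energy?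

Progress along each path can be read from bond orders: bond orders are Wiberg bond orders in the IAO basis, at B3LYP-D3(BJ)/def2-SVP. Start with the pairing of C3 with C8 and O9 with C6. C3-C8 has covered 35% of the way to its product bond order at the transition state of the substituted carbon at oxygen path, and O9-C6 has covered 23% of the way to its product bond order. On average the two forming bonds stand at 29% of their change in bond order.

And how does the other pairing stand? C3-C6 has covered 30% of the way to its product bond order at the transition state of the substituted carbon at carbon path, and O9-C8 has covered 31% of the way to its product bond order. On average the two forming bonds stand at 31% of their change in bond order.

How high are the two saddle points? For the energies, unless the sentence names something else, read every energy as electronic energy at ωB97M-V/def2-TZVP on geometries from B3LYP-D3(BJ)/def2-SVP in the gas phase and every barrier as measured from the separated molecules. Set side by side, from the substituted carbon at oxygen path to the substituted carbon at carbon path the barrier in electronic energy above the separated molecules at ωB97M-V/def2-TZVP//B3LYP-D3(BJ)/def2-SVP in the gas phase goes up by 1.6 kcal/mol, from 8.4 kcal/mol to 10.0 kcal/mol. The substituted carbon at oxygen path is favoured over the substituted carbon at carbon path, of the paths computed.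

What sets the two transition states apart? Take the balance between the two new bonds on each path. The synchronicity at the transition state of the substituted carbon at oxygen path, 0.81, is smaller than that at the transition state of the substituted carbon at carbon path, 0.97. On the second path the calculation finds an even pair: at the transition state of the substituted carbon at carbon path, O9-C8 and C3-C6 are about equally far along.

Does the overall progress of the two new bonds differ? The mean share of their change in bond order that the two forming bonds have made at the transition state of the substituted carbon at oxygen path, 29%, and that at the transition state of the substituted carbon at carbon path, 31%, are about the same. As for the place of the saddle point on the way from the separated molecules to the ring, the transition state is early in both paths.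

And the two ring products? The reaction energy in electronic energy between the separate, relaxed molecules of the two sides at ωB97M-V/def2-TZVP//B3LYP-D3(BJ)/def2-SVP in the gas phase on the substituted carbon at oxygen path, -56.2 kcal/mol, is lower than that on the substituted carbon at carbon path, -54.2 kcal/mol.

How far does the gap hang on the method? The barrier in electronic energy above the separated molecules at B3LYP-D3(BJ)/def2-SVP in the gas phase on the substituted carbon at oxygen path, 2.0 kcal/mol, is lower than that on the substituted carbon at carbon path, 4.0 kcal/mol.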